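Student: How high is the barrier for this step, and how close did a forecast from the structures alone come to it?

Tutor: Start with the forecaster. It could see the two structures, the bonds that change, the level, the medium and what was asked, and it could see no number of the calculation. The step as drawn is `C[c:7]1[n:9][cH:8][cH:11][n:6][n:10]1.C[Se][CH:5]=[CH2:2]>>C[Se][C@@H:5]1[C@H:11]2[CH:8]=[N:9][C@:7](C)([N:10]=[N:6]2)[CH2:2]1`. As drawn, from left to right, this step is a Diels-Alder reaction of an azine with an alkene. Partner A is `C[c:7]1[n:9][cH:8][cH:11][n:6][n:10]1`, which bears N6, C7, C8, N9, N10 and C11, and partner B is `[CH2:2]=[CH:5][Se]C`, which bears C2 and C5.

Read the structures with me. The ring of partner A has six atoms, running C7, N9, C8, C11, N6, N10 and back to C7. C7 carries a methyl group. Partner B has a double bond between C2 and C5, with the methylselenyl group on C5 and the methylene end at C2. In the product, C7-C2 and C11-C5 are new bonds and C2-C5 drops to a single bond. C7 and C11 are then bridgeheads joined by three bridges: N9 and C8, N10 and N6, C2 and C5.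

From these structures the forecaster reasoned that the ring would act as the electron-poor diene and partner B as the electron-rich dienophile. It reasoned that the selenium lone pair would push density onto C2, which would make C2 the nucleophilic end. It judged C7 with its two nitrogen neighbours to be the most electron-poor ring carbon. The strongest pairing should then be C2 with C7, and C11-C5 should trail well behind. C7-C2 was thought to be held a little long by the methyl group, and C11-C5 was thought to be pushed outward by the selenium group. The forecaster expected a concerted, distinctly uneven geometry, and it guessed a distance for each bond. It reasoned that a selenide would be a good but not exceptional donor, and that the methyl group on the ring would slightly raise the cost. It concluded that the transition state should be early because C11-C5 would still be long.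

Now to the calculation. The path runs in one stage. Its saddle point has a single imaginary frequency of 536i cm-1. The optimised structure has C7-C2 measuring 2.04 Å at the transition state. The forecast of 2.15 Å for C7-C2 came out 0.11 Å too long, which counts as a hit. The second forming bond shows C11-C5 measuring 2.20 Å. For this distance, the forecast of 2.75 Å for C11-C5 came out 0.55 Å too long. For comparison, the product end has C7-C2 measuring 1.56 Å at the product end of the path and C11-C5 measuring 1.57 Å.

How far have the bonds come? Here charges are IAO charges and bond orders are Wiberg bond orders in the IAO basis, at B3LYP-D3(BJ)/def2-SVP. The two forming bonds show C7-C2 with a bond order of 0.46 at the transition state and C11-C5 with a bond order of 0.36. C7-C2 has covered 49% of the way to its product bond order, and C11-C5 has covered 38% of the way to its product bond order. On average the two forming bonds stand at 44% of their change in bond order. Inside the ring the calculation has N10-N6 with a bond order of 1.65 and N9-C8 with a bond order of 1.63. As to where the saddle point stands on the path, the blind forecast that the transition state would be early does not hold: this is a central transition state.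

That leaves the energies. What follows is electronic energy with zero-point energy at M06-2X/def2-TZVP on geometries from B3LYP-D3(BJ)/def2-SVP in the gas phase wherever nothing else is named, with each barrier counted from the separated molecules. The step as a whole comes with a -10.0 kcal/mol reaction energy in electronic energy with zero-point energy between the separate, relaxed molecules of the two sides at M06-2X/def2-TZVP//B3LYP-D3(BJ)/def2-SVP in the gas phase. Take the two partners apart at the saddle point to see where the energy goes: the 25.5 kcal/mol of electronic energy to distort partner A, the 12.9 kcal/mol of electronic energy to distort partner B and the electronic interaction energy of -21.2 kcal/mol between them add up to the barrier of 17.2 kcal/mol in electronic energy above the separated molecules at B3LYP-D3(BJ)/def2-SVP in the gas phase. The height that answers your question is a barrier in electronic energy with zero-point energy above the separated molecules at M06-2X/def2-TZVP//B3LYP-D3(BJ)/def2-SVP in the gas phase that comes to 22.6 kcal/mol. The blind forecast of 21.0 kcal/mol for the barrier in electronic energy with zero-point energy above the separated molecules at M06-2X/def2-TZVP//B3LYP-D3(BJ)/def2-SVP in the gas phase came out 1.6 kcal/mol too low, which counts as a hit.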